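Start with what the forecaster could see, and what it could not. It had the structures of the two molecules, the bonds that change, the level and the medium, and it had no number from the calculation. Partner A is `[H]/N=[CH:7]\[C:9]([OH:2])=[CH:5]\C`, which bears O2, H2, C5, C7 and C9, and partner B is `C=[C:8]=[O:6]`, which bears O6 and C8.

Read the drawing with me. In partner A, C9 carries the hydroxyl group, with H2 on O2, and it also carries C7, the carbon double-bonded to nitrogen. A double bond joins C9 to C5, and C5 bears a methyl group. In partner B, C8 is the central carbon, double-bonded to O6 and to a methylene end. In the product, C8 stands on C9, C7 stands on C5 and the former H2 sits on O6. Three bonds form, C5-C7, C9-C8 and O6-H2, and two break, C9-C7 and O2-H2. C9-O2 rises to a double bond, while C5-C9 and C8-O6 each drop to a single bond.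

What would you forecast from that alone? The forecaster pictured C8 captured at C9 and C7 walking from C9 to C5 in a single event. H2 was expected to pass from O2 to O6 in that same event. The forecaster reasoned that a shift of the carbon skeleton would be costly in itself and that a proton relay would have to keep time with it. It expected a barrier above that of a simple addition of the two partners. C7 should sit in a bridged geometry between C9 and C5, so C5-C7 should still be long. The proton transfer should trail the heavy-atom motion, so O6-H2 should be only partly formed. With the heavy atoms partway through their shift and the proton still in transit, the transition state should lie centrally between reactant and product.

Now to the calculation, and to energies. Unless something else is named, an energy here is an electronic energy at ωB97M-V/def2-TZVP on geometries from B3LYP-D3(BJ)/def2-SVP in the gas phase, and a barrier is counted from the complex of the two partners. Where does the path end? The calculation gives a reaction energy in electronic energy between the minima at the two ends of the path at ωB97M-V/def2-TZVP//B3LYP-D3(BJ)/def2-SVP in the gas phase that comes to -20.8 kcal/mol. Next, take the two partners apart at the transition state, and you can see the energy in three terms: the 57.5 kcal/mol of electronic energy to distort partner A, the 34.8 kcal/mol of electronic energy to distort partner B and the electronic interaction energy of -52.4 kcal/mol between them add up to the barrier of 39.9 kcal/mol in electronic energy above the separated molecules at B3LYP-D3(BJ)/def2-SVP in the gas phase. Of the two distortions, the electronic distortion energy of partner B at B3LYP-D3(BJ)/def2-SVP in the gas phase, 34.8 kcal/mol, is smaller than that of partner A, 57.5 kcal/mol. And the orbitals of the partners? The gap from the HOMO of partner A to the LUMO of partner B at B3LYP-D3(BJ)/def2-SVP, 5.4 eV, and the gap from the HOMO of partner B to the LUMO of partner A at B3LYP-D3(BJ)/def2-SVP, 5.5 eV, are about the same. For the climb from the complex, the calculation arrives at a barrier in electronic energy above the complex of the two partners at ωB97M-V/def2-TZVP//B3LYP-D3(BJ)/def2-SVP in the gas phase that comes to 50.7 kcal/mol. The blind forecast of 38.0 kcal/mol for the barrier in electronic energy above the complex of the two partners at ωB97M-V/def2-TZVP//B3LYP-D3(BJ)/def2-SVP in the gas phase was 12.7 kcal/mol too low.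

What about the geometry? The transition state has a single imaginary frequency of 282i cm-1. Take the bond forming between C5 and C7. The finished bond gives you the yardstick: a C5-C7 distance of 1.54 Å at the product end of the path. The optimised transition state has a C5-C7 distance of 2.23 Å at the transition state. The forecast of 2.10 Å for C5-C7 was 0.13 Å too short, which counts as a hit.

Turn to the proton. H2 sits on O2, with an O2-H2 distance of 0.97 Å at the reactant end of the path and an O2-H2 distance of 1.02 Å at the transition state. The bond it is heading for shows an O6-H2 distance of 0.98 Å at the product end of the path and an O6-H2 distance of 1.59 Å at the transition state. The forecast of 1.30 Å for O6-H2 was 0.29 Å too short.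

Two further bonds meet at C9. One shows a C9-C7 distance of 1.48 Å at the reactant end of the path and a C9-C7 distance of 1.74 Å at the transition state. The other shows a C9-C8 distance of 1.50 Å at the product end of the path and a C9-C8 distance of 1.63 Å at the transition state.

For the electrons you need a new measure: the bond orders are of Wiberg's kind, in the IAO basis and the charges are IAO charges, at B3LYP-D3(BJ)/def2-SVP. Look at partner B. It carries 0.45 e on C8 at the reactant end of the path and -0.30 e on O6. Its two reacting atoms then carry 0.26 e on C8 at the transition state and -0.50 e on O6.

And the bonds themselves? Compare the two new carbon-carbon bonds: the bond order of C5-C7 at the transition state, 0.20, is smaller than that of C9-C8, 0.77. How far along is each bond? C9-C8 has made 76% of its change in bond order at the transition state, and C9-C7 has made 46% of its change in bond order. C5-C7 has made 19% of its change in bond order, and O6-H2 has made 18% of its change in bond order. On the proton's old bond, O2-H2 has made 18% of its change in bond order. Along the path O6-H2 and O2-H2 change together. Along the path the bonds change in one stage. The several forming and breaking bonds have made 35% of their change in bond order on average at the transition state. The blind forecast that the transition state would be central does not hold: the saddle point is early.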